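`CC(C)/[CH:7]=[S+:2]/[O-:6].CC(C)(C)[C:5]#[CH:8]`

How does the step change when the group on C5 of the alkyne goes from tert-butyl to 2-fluorophenyl? The bonds change in a ring of five reacting atoms: C7, S2 and O6 of `CC(C)/[CH:7]=[S+:2]/[O-:6]`, with C5 and C8 of the alkyne, `[CH:8]#[C:5]C(C)(C)C` in the tert-butyl member and `[CH:8]#[C:5]c1ccccc1F` in the 2-fluorophenyl member. C7-C5 and O6-C8 form, C7-S2 drops to a single bond, and C5-C8 drops from a triple to a double bond. The varied group stands directly on C5, an atom that takes on a new bond, and C8, the other alkyne carbon, lies next to it and carries hydrogen. The two members share everything else. Three things are open. How high is the barrier in each member? Which of the two new bonds responds at the transition state, the one on the substituted carbon or the one on its neighbour? Where does each step end?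

Energies need a convention: energies are given in electronic energy at ωB97M-V/def2-TZVP//B3LYP-D3(BJ)/def2-SVP in the gas phase, unless something else is named, and a barrier is counted from the separated molecules. From the tert-butyl member to the 2-fluorophenyl member the barrier in electronic energy above the separated molecules at ωB97M-V/def2-TZVP//B3LYP-D3(BJ)/def2-SVP in the gas phase goes down by 5.2 kcal/mol, from 25.9 kcal/mol to 20.7 kcal/mol.

Now the transition states, one bond at a time, and here bond orders are Wiberg bond orders in the IAO basis, at B3LYP-D3(BJ)/def2-SVP. The group stands on C5. The bond to ask about next is C7-C5. The optimised structures have 2.39 Å for C7-C5 and 2.02 Å for O6-C8 at the transition state of the tert-butyl member, and 2.39 Å for C7-C5 and 1.94 Å for O6-C8 at the transition state of the 2-fluorophenyl member. Set side by side, the two members are about the same in the C7-C5 distance, the share of its change in bond order that C7-C5 has made and the share of its change in bond order that O6-C8 has made, all at the transition state. The neighbouring carbon carries the other new bond: O6-C8 at the transition state of the 2-fluorophenyl member, 1.94 Å, is shorter than that bond at the transition state of the tert-butyl member, 2.02 Å. How evenly do the two new bonds develop within the tert-butyl member? At the transition state of the tert-butyl member, O6-C8 and C7-C5 are about equally far along. How far along the path do the two members stand? The transition state is early in both members.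

The products are the five-membered rings `CC(C)[C@H:7]1[S:2][O:6][CH:8]=[C:5]1C(C)(C)C` and `CC(C)[C@H:7]1[S:2][O:6][CH:8]=[C:5]1c1ccccc1F`. Where the step ends is a matter of reaction energy: the reaction energy in electronic energy between the separate, relaxed molecules of the two sides at ωB97M-V/def2-TZVP//B3LYP-D3(BJ)/def2-SVP in the gas phase for the tert-butyl member, -49.6 kcal/mol, is higher than that for the 2-fluorophenyl member, -53.5 kcal/mol. Does the barrier go along with the O6-C8 distance at the transition state in this pair?

In this pair the lower barrier in electronic energy above the separated molecules at ωB97M-V/def2-TZVP//B3LYP-D3(BJ)/def2-SVP in the gas phase goes with the shorter O6-C8 distance at the transition state.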